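Let us draw both molecules on the board: the furan `N#C[c:9]1[cH:4][cH:7]o[cH:8]1`, with its cyano group on C9, and the amide `[CH2:1]=[CH:6]C(=O)NC`, whose carbon-carbon double bond runs between C6 and C1. C6 carries the amide group, and C1 is the bare methylene end. The two furan carbons that flank the ring oxygen are C7, whose other neighbour is C4, and C8, whose other neighbour is C9.

Four paths start from this one pair of molecules, and they divide in two ways. One division lies in the bonds. On the meta paths, C7-C1 and C8-C6 form: `N#C[c:9]1[cH:4][cH:7]o[cH:8]1.CNC(=O)[CH:6]=[CH2:1]>>CNC(=O)[C@H:6]1[C@H:8]2O[C@H:7]([CH:4]=[C:9]2C#N)[CH2:1]1`. On the para paths, C7-C6 and C8-C1 form: `N#C[c:9]1[cH:4][cH:7]o[cH:8]1.CNC(=O)[CH:6]=[CH2:1]>>CNC(=O)[C@H:6]1[C@@H:7]2O[C@@H:8]([C:9](C#N)=[CH:4]2)[CH2:1]1`. Each product has a ring of six carbons, bridged by the oxygen between C7 and C8. In the meta products, C6 and C9 are separated by one ring atom, C8. In the para products, two ring atoms separate them on either side of the ring. The other division is one of name: each pairing of atoms has an exo and an endo member. That gives four products: `CNC(=O)[C@@H]1C[C@H]2C=C(C#N)[C@@H]1O2` on the exo meta path, `CNC(=O)[C@@H]1C[C@H]2O[C@@H]1C=C2C#N` on the endo para path, `CNC(=O)[C@H]1C[C@H]2O[C@@H]1C=C2C#N` on the exo para path and `CNC(=O)[C@H]1C[C@H]2C=C(C#N)[C@@H]1O2` on the endo meta path.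

Everything else is shared. In each product, C4-C9 has become a double bond, C6-C1 has become a single bond, and the furan's two original ring double bonds are gone. At each transition state the reacting atoms form a ring of six atoms, and the amide's carbonyl group is s-cis to the reacting C6-C1 double bond.

We have three questions for the board. How far have the two new bonds come at each transition state? How high is each barrier? Can one path be named ahead of the others?

A word on how we follow the bonds: bond orders are Wiberg bond orders in the IAO basis, at B3LYP-D3(BJ)/def2-SVP. We take the exo meta path to begin with. In the optimised structure, C7-C1 has covered 50% of the way to its product bond order at the transition state of the exo meta path, and C8-C6 has covered 42% of the way to its product bond order. Taking the pair as one, the two forming bonds have made 46% of their change in bond order on average.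

Now we need energies, and here is our convention: the level is ωB97M-V/def2-TZVP//B3LYP-D3(BJ)/def2-SVP in the gas phase and the energies are given in electronic energy, unless something else is named; a barrier is counted from the separated molecules. The calculation gives this path a barrier of 19.6 kcal/mol in electronic energy above the separated molecules at ωB97M-V/def2-TZVP//B3LYP-D3(BJ)/def2-SVP in the gas phase on the exo meta path.

Next we swap the pairing of the atoms and move to the endo para path. Here C7-C6 has covered 32% of the way to its product bond order at the transition state of the endo para path, and C8-C1 has covered 56% of the way to its product bond order. For the pair, the two forming bonds have made 44% of their change in bond order on average. This path has a barrier of 19.0 kcal/mol in electronic energy above the separated molecules at ωB97M-V/def2-TZVP//B3LYP-D3(BJ)/def2-SVP in the gas phase on the endo para path.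

The exo para path pairs the atoms in the same way. On this path C7-C6 has covered 32% of the way to its product bond order at the transition state of the exo para path, and C8-C1 has covered 56% of the way to its product bond order. For the pair, the two forming bonds have made 44% of their change in bond order on average. The computed path has a barrier of 19.9 kcal/mol in electronic energy above the separated molecules at ωB97M-V/def2-TZVP//B3LYP-D3(BJ)/def2-SVP in the gas phase on the exo para path.

We come back to the meta pairing for the endo meta path. Now C7-C1 has covered 52% of the way to its product bond order at the transition state of the endo meta path, and C8-C6 has covered 40% of the way to its product bond order. For the pair, the two forming bonds have made 46% of their change in bond order on average. This path shows a barrier of 18.2 kcal/mol in electronic energy above the separated molecules at ωB97M-V/def2-TZVP//B3LYP-D3(BJ)/def2-SVP in the gas phase on the endo meta path.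

Let us write the four side by side. The series spans a range of 1.7 kcal/mol between the lowest and the highest value of the barrier in electronic energy above the separated molecules at ωB97M-V/def2-TZVP//B3LYP-D3(BJ)/def2-SVP in the gas phase in the series. We set the two endo paths next to each other: the barrier in electronic energy above the separated molecules at ωB97M-V/def2-TZVP//B3LYP-D3(BJ)/def2-SVP in the gas phase of the endo para path and that of the endo meta path lie 0.8 kcal/mol apart, which counts as about the same. On the question of a name, the endo meta path and the endo para path lie too close to name a winner. Within the meta pairing, the barrier in electronic energy above the separated molecules at ωB97M-V/def2-TZVP//B3LYP-D3(BJ)/def2-SVP in the gas phase on the exo meta path, 19.6 kcal/mol, is higher than that on the endo meta path, 18.2 kcal/mol. Between the two exo paths, the barrier in electronic energy above the separated molecules at ωB97M-V/def2-TZVP//B3LYP-D3(BJ)/def2-SVP in the gas phase on the exo meta path, 19.6 kcal/mol, and that on the exo para path, 19.9 kcal/mol, are about the same. Within the para pairing, the barrier in electronic energy above the separated molecules at ωB97M-V/def2-TZVP//B3LYP-D3(BJ)/def2-SVP in the gas phase on the exo para path, 19.9 kcal/mol, and that on the endo para path, 19.0 kcal/mol, are about the same.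

What sets the four transition states apart? We begin with synchronicity. In rising order of the synchronicity at the transition state: the endo para path, 0.72, and the exo para path, 0.72, about the same; the endo meta path, 0.86; the exo meta path, 0.92. Which bond has come further on the para paths? In the calculation, at the transition state of the exo para path, C7-C6 is less advanced than C8-C1, and at the transition state of the endo para path, C7-C6 is less advanced than C8-C1. Where do the transition states stand between the two sides? We find that the transition state is central in all four paths.

And the products? Taking the four in turn, in rising order of the reaction energy in electronic energy between the separate, relaxed molecules of the two sides at ωB97M-V/def2-TZVP//B3LYP-D3(BJ)/def2-SVP in the gas phase: the exo para path, -16.3 kcal/mol, and the exo meta path, -15.9 kcal/mol, and the endo meta path, -15.8 kcal/mol, and the endo para path, -15.5 kcal/mol, about the same.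

We finish with the four barriers at the level used for the geometries. The exo meta path shows a barrier of 16.4 kcal/mol in electronic energy above the separated molecules at B3LYP-D3(BJ)/def2-SVP in the gas phase on the exo meta path. The endo para path shows a barrier of 14.3 kcal/mol in electronic energy above the separated molecules at B3LYP-D3(BJ)/def2-SVP in the gas phase on the endo para path. The exo para path shows a barrier of 15.6 kcal/mol in electronic energy above the separated molecules at B3LYP-D3(BJ)/def2-SVP in the gas phase on the exo para path. The endo meta path shows a barrier of 14.3 kcal/mol in electronic energy above the separated molecules at B3LYP-D3(BJ)/def2-SVP in the gas phase on the endo meta path.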